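`CC(=O)[N-:7]/[N+:8](C)=[N:6]/C.C1CC1[CH:4]=[CH2:9]`

The acetyl group sits on N7 in `CC(=O)[N-:7]/[N+:8](C)=[N:6]/C`, and N7 carries the formal minus charge of this three-nitrogen chain. N8 in the middle holds a methyl group and the formal plus charge. N6 at the other end holds a methyl group too and is joined to N8 by a double bond, and N7 and N8 are joined by a single bond as drawn. So the chain has two different ends: one nitrogen with a carbonyl next to it, and one nitrogen with a methyl group on it. The other molecule, `C1CC1[CH:4]=[CH2:9]`, is a terminal alkene with two different ends as well. C9 is a methylene end with two hydrogens, and C4 holds one hydrogen and a cyclopropyl ring, a three-membered ring of carbon.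

The whole step as drawn is `CC(=O)[N-:7]/[N+:8](C)=[N:6]/C.C1CC1[CH:4]=[CH2:9]>>CC(=O)[N:7]1[N:8](C)[N:6](C)[CH2:9][C@@H:4]1C1CC1`. Reading across the arrow, the two ends of the chain meet the two alkene carbons: the methyl-bearing N6 bonds to the methylene end C9, and the acetyl-bearing N7 bonds to C4, the carbon with the cyclopropyl ring. Two new bonds appear and nothing is drawn as broken. The product is a saturated ring of five atoms, three nitrogens in a row and two carbons, with no formal charges left. The acetyl group stays on N7, the methyl groups stay on N6 and N8, and the cyclopropyl ring comes through intact on C4, which is now a stereocentre. At the transition state the reacting atoms form a ring of five atoms, and its shape is exo. How high is the barrier to this ring closure?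

Each number in a solvent rests on single points at the gas-phase geometries, in electronic energy at B3LYP-D3(BJ)/def2-SVP, and is set against the gas phase; the barrier is counted from the complex of the two partners; up to 0.5 kcal/mol counts as about the same. The calculation gives this step a barrier of 12.9 kcal/mol in the gas phase. In acetonitrile the conductor-like model raises the barrier by 1.7 kcal/mol and SMD raises it by 1.8 kcal/mol. In toluene the conductor-like model raises the barrier by 1.0 kcal/mol and SMD raises it by 0.5 kcal/mol: the second counts as about the same as in the gas phase. In the conductor-like model the barrier comes out 0.7 kcal/mol higher in acetonitrile than in toluene. The charges are IAO charges. The labelled atoms are the three chain nitrogens N6, N7 and N8 and the two alkene carbons C4 and C9: N6-C9 and N7-C4 form, and N6-N8 and C9-C4 drop to single bonds. Signs aside, the labelled atoms bear 0.29 e less charge at the transition state than at the reactant end of the path. Take 100 steps computed alike whose labelled atoms bear over 0.10 e less charge, signs aside, at the transition state: acetonitrile in the conductor-like model lowers the barrier in 31 of them, leaves it about the same in 36 and raises it in 33; this step is among the 33 with the higher barrier; in SMD acetonitrile raises this step's barrier.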